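`C1CC1[N+:5](=[CH2:3])[O-:7].C[C:1](C)=[CH:6]CC#N`

The question: how high is the barrier of this step, and how far does that height depend on what is counted?

The bonds change in a ring of five atoms, C3, N5, O7, C1 and C6, in the reaction `C1CC1[N+:5](=[CH2:3])[O-:7].C[C:1](C)=[CH:6]CC#N>>C[C:1]1(C)[O:7][N:5](C2CC2)[CH2:3][C@@H:6]1CC#N`. As drawn, from left to right, this step is a 1,3-dipolar cycloaddition of a nitrone to an alkene.

C3 is a methylene end bonded to N5, and N5 also bears O7 and a cyclopropyl ring. On the other partner, C1 carries two methyl groups and C6 carries the cyanomethyl group. Two bonds form: C3-C6 and O7-C1. C3-N5 drops to a single bond, and C6-C1 drops to a single bond. The saddle point has endo shape, with cyanomethyl as the reference group.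

How high does this saddle point stand above the two molecules? Does that height stay put when the kind of energy changes, and when the level changes?

Unless the sentence names something else, read every energy as electronic energy at ωB97M-V/def2-TZVP on geometries from B3LYP-D3(BJ)/def2-SVP in the gas phase and every barrier as measured from the separated molecules. On that footing, the saddle point shows a barrier that comes to 11.6 kcal/mol above the separated molecules, in electronic energy at ωB97M-V/def2-TZVP//B3LYP-D3(BJ)/def2-SVP in the gas phase.

Now the kinds of energy, one after the other. Zero-point energy is the vibrational energy that a molecule retains even in its lowest vibrational state. With this term included, the step has a barrier that comes to 13.0 kcal/mol above the separated molecules, in electronic energy with zero-point energy at ωB97M-V/def2-TZVP//B3LYP-D3(BJ)/def2-SVP in the gas phase. Enthalpy brings a barrier that comes to 12.3 kcal/mol above the separated molecules, in enthalpy at ωB97M-V/def2-TZVP//B3LYP-D3(BJ)/def2-SVP in the gas phase. The next kind is free energy, where the calculation arrives at a barrier that comes to 26.9 kcal/mol above the separated molecules, in free energy (harmonic, 1 atm) at ωB97M-V/def2-TZVP//B3LYP-D3(BJ)/def2-SVP in the gas phase. Changing the standard state gives a barrier that comes to 25.0 kcal/mol above the separated molecules, in free energy (harmonic, 1 M) at ωB97M-V/def2-TZVP//B3LYP-D3(BJ)/def2-SVP in the gas phase. Treating the low modes after Grimme leads to a barrier that comes to 27.1 kcal/mol above the separated molecules, in free energy (low modes after Grimme, 1 atm) at ωB97M-V/def2-TZVP//B3LYP-D3(BJ)/def2-SVP in the gas phase. The same treatment at the other standard state brings a barrier that comes to 25.2 kcal/mol above the separated molecules, in free energy (low modes after Grimme, 1 M) at ωB97M-V/def2-TZVP//B3LYP-D3(BJ)/def2-SVP in the gas phase.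

What do these passages look like at the level of the geometry itself? Going from electronic energy to enthalpy at B3LYP-D3(BJ)/def2-SVP in the gas phase moves the barrier, counted from the separated molecules, by 0.7 kcal/mol: the two values count as about the same. For the free energy, going from electronic energy to free energy (harmonic, 1 atm) at B3LYP-D3(BJ)/def2-SVP in the gas phase raises the barrier, counted from the separated molecules, by 15.3 kcal/mol.

Then the level of theory, with the structures held fixed. On the geometries optimised at B3LYP-D3(BJ)/def2-SVP, the saddle point's and those of the minima on both sides, the barrier in electronic energy above the separated molecules in the gas phase comes to 6.3 kcal/mol at B3LYP-D3(BJ)/def2-SVP, 16.9 kcal/mol at B3LYP/6-31G(d), 5.1 kcal/mol at PBE0-D3(BJ)/def2-SVP, 10.9 kcal/mol at ωB97X-D/6-311+G(d,p) and 11.6 kcal/mol at ωB97M-V/def2-TZVP.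

How far does each level stand from the one that supplied the geometries? Going from B3LYP-D3(BJ)/def2-SVP to B3LYP/6-31G(d)//B3LYP-D3(BJ)/def2-SVP, in electronic energy in the gas phase, raises the barrier, counted from the separated molecules, by 10.6 kcal/mol. Next, going from B3LYP-D3(BJ)/def2-SVP to PBE0-D3(BJ)/def2-SVP//B3LYP-D3(BJ)/def2-SVP, in electronic energy in the gas phase, lowers the barrier, counted from the separated molecules, by 1.2 kcal/mol. Finally, going from B3LYP-D3(BJ)/def2-SVP to ωB97X-D/6-311+G(d,p)//B3LYP-D3(BJ)/def2-SVP, in electronic energy in the gas phase, raises the barrier, counted from the separated molecules, by 4.6 kcal/mol.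

Where does the step lead? It ends at the closed ring of the product, `CC1(C)ON(C2CC2)C[C@@H]1CC#N`. The step has a reaction energy of -15.7 kcal/mol between the minima at the two ends of the path, in electronic energy at B3LYP-D3(BJ)/def2-SVP in the gas phase. The step also has a reaction energy of -22.4 kcal/mol between the minima at the two ends of the path, in electronic energy at ωB97M-V/def2-TZVP//B3LYP-D3(BJ)/def2-SVP in the gas phase.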